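How close can somebody come to this reaction's barrier and transition state with only the structures to look at?

Let us start with what the forecaster had in hand, and what it lacked. It could see the two structures, the bonds that change, the level of theory and the medium. It saw nothing of the calculation: no energy, no length, no bond order. The reaction as drawn is `O=C[C:3]([CH:2]=[CH2:7])=[CH2:1].C1CC1[CH:9]=[O:6]>>O=C[C:3]1=[CH:2][CH2:7][C@H:9](C2CC2)[O:6][CH2:1]1`. The step drawn here, read from left to right, is a hetero-Diels-Alder reaction of a diene with a heterodienophile. Partner A is `[CH2:7]=[CH:2][C:3](=[CH2:1])C=O`, which bears C1, C2, C3 and C7, and partner B is `[O:6]=[CH:9]C1CC1`, which bears O6 and C9.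

Read the drawing atom by atom before thinking about energies. C7 of partner A joins C9 of partner B, and C1 joins O6, so a new ring closes. The product has a six-membered ring with one oxygen in it, the cyclopropyl group on the carbon next to that oxygen, and the aldehyde group still on C3. Inside the ring, C2-C3 rises to a double bond. C7-C2 drops to a single bond, C3-C1 drops to a single bond, and C9-O6 drops to a single bond.

Now take the reasoning from those structures. The forecaster reasoned that the aldehyde group on C3 would draw electron density away from C1 and make that carbon electrophilic. It reasoned that the nucleophilic O6 should attack C1 in an advanced way. The forecaster expected the carbon-oxygen bond to be noticeably shorter than the carbon-carbon bond at the transition state. It guessed a length for each of the two on those grounds of polarization. For the barrier, the forecaster judged an aliphatic aldehyde to be a reluctant dienophile without a Lewis acid. It reasoned that the loss of translational and rotational entropy would add further free energy. The forecaster concluded that a transition state with one bond fairly advanced would be central.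

That makes four items to check: one barrier, two lengths and the look of the transition state. Let us take them one at a time, beginning with the geometry.

The saddle point has C7-C9 at 2.13 Å at the transition state. The forecast of 2.45 Å for C7-C9 is 0.32 Å longer than the calculated value. The same structure has C1-O6 at 1.89 Å. The forecast of 1.95 Å for C1-O6 is 0.06 Å longer than the calculated value and counts as a hit. Set beside these stand C7-C9 at 1.54 Å at the product end of the path and C1-O6 at 1.41 Å.

Lengths are one ruler, and a second one helps with the look of the saddle point: by bond order is meant the Wiberg bond order in the IAO basis, by charge the IAO charge, at B3LYP-D3(BJ)/def2-SVP. With that ruler, the saddle point carries C7-C9 with a bond order of 0.41 at the transition state and C1-O6 with a bond order of 0.45. The framework of partner A shows C2-C3 with a bond order of 1.34, C7-C2 with a bond order of 1.46 and C3-C1 with a bond order of 1.35. The carbonyl of partner B shows C9-O6 with a bond order of 1.41. C7-C9 stands at 41% of its change in bond order, and C1-O6 stands at 45% of its change in bond order. On average the two forming bonds stand at 43% of their change in bond order. The blind forecast that the transition state would be central holds: the saddle point is central. Along the path the bonds change in one stage.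

Two further views of the saddle point are worth a moment. Between the two molecules, partner A has given up 0.09 e of charge at the transition state, and partner B has taken up 0.09 e of charge at the transition state. In the frontier orbitals, the gap from the HOMO of partner A to the LUMO of partner B at B3LYP-D3(BJ)/def2-SVP, 6.3 eV, is larger than the gap from the HOMO of partner B to the LUMO of partner A at B3LYP-D3(BJ)/def2-SVP, 4.8 eV.

That leaves the energies, so we need to fix what the word means from here on. Unless something else is named, an energy here is a free energy (harmonic, 1 M) at B3LYP-D3(BJ)/def2-TZVP on geometries from B3LYP-D3(BJ)/def2-SVP in the gas phase, and a barrier is counted from the separated molecules. Before the barrier itself, look at what each partner pays on the way to the saddle point. Partner A shows an electronic distortion energy of partner A of 24.6 kcal/mol at B3LYP-D3(BJ)/def2-SVP in the gas phase. Partner B shows an electronic distortion energy of partner B of 14.0 kcal/mol at B3LYP-D3(BJ)/def2-SVP in the gas phase. Against these stands an electronic interaction energy of -19.0 kcal/mol between the two distorted partners at the transition state at B3LYP-D3(BJ)/def2-SVP in the gas phase.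

The step as a whole has a reaction energy in free energy (harmonic, 1 M) between the separate, relaxed molecules of the two sides at B3LYP-D3(BJ)/def2-TZVP//B3LYP-D3(BJ)/def2-SVP in the gas phase that comes to -4.8 kcal/mol. The electronic climb comes out as a barrier of 19.5 kcal/mol in electronic energy above the separated molecules at B3LYP-D3(BJ)/def2-SVP in the gas phase. The barrier your question asked about is a barrier of 35.3 kcal/mol in free energy (harmonic, 1 M) above the separated molecules at B3LYP-D3(BJ)/def2-TZVP//B3LYP-D3(BJ)/def2-SVP in the gas phase. The blind forecast of 28.0 kcal/mol for the barrier in free energy (harmonic, 1 M) above the separated molecules at B3LYP-D3(BJ)/def2-TZVP//B3LYP-D3(BJ)/def2-SVP in the gas phase lies 7.3 kcal/mol under the calculated value. For steps of this kind the more reliable ωB97M-V/def2-TZVP puts the reaction energy about 8 kcal/mol lower than B3LYP-D3(BJ)/def2-TZVP does, which would make it about -13 kcal/mol in free energy for this step.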